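For the step `COC(=O)O[C:9](=[CH:8]/[CH:6]=[CH2:4])/[CH:11]=[CH:2]\[CH3:5]>>COC(=O)O[C:9](/[CH:8]=[CH:6]\[CH3:4])=[CH:11]/[CH:2]=[CH2:5]`, how high is the barrier, how long are the two bonds to the moving hydrogen at the transition state, and what does that transition state look like?

The forecaster reasoned from the structures that reactant and product were one compound, with the two arms on C9 exchanging their roles.

As drawn, from left to right, this step is a [1,7]-sigmatropic hydrogen shift.

Read off the drawing, the chain of seven carbons runs C5, C2, C11, C9, C8, C6, C4, and C9 carries the carbonate group through oxygen. C5 is a methyl carbon in the reactant, and C4 is a terminal methylene carbon. H5-C5 breaks and H5-C4 forms. C5-C2 rises to a double bond, as do C11-C9 and C8-C6. C2-C11 drops to a single bond, as do C9-C8 and C6-C4. The hydrogen is the one atom that changes its partner, and every other change is a double bond moving one position along the chain. No bond to oxygen changes, and the carbon skeleton keeps its connectivity.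

The forecaster argued that a step between two identical compounds should be thermoneutral, with a symmetric transition state. The forecaster concluded that H5-C4 and H5-C5 should be equal in length at that point, each stretched beyond a normal carbon-hydrogen bond. H5 should sit midway between C4 and C5, and the forecaster judged the transition state to be central by construction. For the height, the forecaster assumed that the shift would be thermally allowed and that this would keep the cost in check. It reasoned that the chain would have to twist into a helix, which should cost energy. The reactant should also pay for coiling out of its extended lowest conformer, and the forecaster thought that freezing rotations would add to the cost. The forecaster inferred a single figure for the barrier from these items.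

Now to the optimised saddle point, which carries a single imaginary frequency of 1475i cm-1. The reactant end of the path has H5-C5 measuring 1.11 Å at the reactant end of the path. The transition state has H5-C5 measuring 1.37 Å at the transition state. The forecast of 1.42 Å for H5-C5 came out 0.05 Å too long, which counts as a hit. Across the moving hydrogen stands H5-C4 measuring 1.38 Å. The forecast of 1.42 Å for H5-C4 came out 0.04 Å too long, which counts as a hit. Side by side, H5-C4 at the transition state, 1.38 Å, and H5-C5, 1.37 Å, are about the same. The product end of the path has H5-C4 measuring 1.11 Å at the product end of the path.

How far has each bond come? The charges are IAO charges and the bond orders are of Wiberg's kind, in the IAO basis, at B3LYP-D3(BJ)/def2-SVP. The two bonds to the moving hydrogen come out with H5-C4 with a bond order of 0.45 at the transition state and H5-C5 with a bond order of 0.46. Along the chain, the bonds that gain double-bond character show C5-C2 with a bond order of 1.37, C11-C9 with a bond order of 1.38 and C8-C6 with a bond order of 1.45. Their three neighbours show C2-C11 with a bond order of 1.45, C9-C8 with a bond order of 1.38 and C6-C4 with a bond order of 1.37. H5-C4 has covered 48% of the way to its product bond order, and H5-C5 has covered 51% of the way to its product bond order. On average the two forming and breaking bonds stand at 49% of their change in bond order, with a synchronicity of 0.97 at the transition state.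

Turning to the position of the transition state, the blind forecast that the transition state would be central holds: the saddle point is central. H5-C5 and H5-C4 are about equally far along at the transition state. Of the stretching of the two forming and breaking bonds in the imaginary mode, H5-C4 makes up 50%. The path has a single stage.

What do the charges do at the two end carbons and on the hydrogen? The calculation has a charge of -0.39 e on C5 at the reactant end of the path, and the transition state carries a charge of -0.34 e on C5 at the transition state. At the other end of the chain it has a charge of -0.28 e on C4 at the reactant end of the path, and the transition state carries a charge of -0.34 e on C4 at the transition state. The moving atom has a charge of 0.14 e on H5 at the reactant end of the path, and the transition state carries a charge of 0.16 e on H5 at the transition state.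

Last comes the energy. Unless something else is named, an energy here is a free energy (low modes after Grimme, 1 M) at ωB97M-V/def2-TZVP on geometries from B3LYP-D3(BJ)/def2-SVP in the gas phase, and a barrier is counted from the reactant at its lowest located minimum. Over the whole step the calculation has a reaction energy in free energy (low modes after Grimme, 1 M) between the separate, relaxed molecules of the two sides at ωB97M-V/def2-TZVP//B3LYP-D3(BJ)/def2-SVP in the gas phase that comes to 0.0 kcal/mol. The climb comes out as a barrier of 25.8 kcal/mol in free energy (low modes after Grimme, 1 M) above the reactant at its lowest located minimum at ωB97M-V/def2-TZVP//B3LYP-D3(BJ)/def2-SVP in the gas phase. The blind forecast of 24.0 kcal/mol for the barrier in free energy (low modes after Grimme, 1 M) above the reactant at its lowest located minimum at ωB97M-V/def2-TZVP//B3LYP-D3(BJ)/def2-SVP in the gas phase came out 1.8 kcal/mol too low, which counts as a hit.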